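What exactly is meant by the barrier of this step, and how high is it?

Look at the drawing first: `[N-:1]=[N+:3]=[O:9].C[Si](C)(C)/[CH:2]=[CH:4]/C>>C[Si](C)(C)[C@H:2]1[N:1]=[N:3][O:9][C@@H:4]1C`. The alkene carbon C2 carries the trimethylsilyl group, its partner C4 carries a methyl group, and each keeps one hydrogen. Facing them is a chain of three atoms: N1 with a negative formal charge at one end, N3 with a positive one in the middle, and O9 at the other end. Two bonds form, N1-C2 and O9-C4, so a ring of five atoms closes. In the product, C4-C2 drops to a single bond and O9-N3 drops to a single bond.

As drawn, from left to right, this step is a 1,3-dipolar cycloaddition of nitrous oxide to an alkene.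

What would one expect from the structures alone? The forecaster reasoned that the chain was very stable and reluctant to bend, and that bending it would take a large part of the barrier. The forecaster expected the methyl and silyl groups to lower the barrier modestly, and it expected those groups to add some cost as the chain approached. For the overall energy, two pi bonds would be traded for two sigma bonds, and that trade should be favourable. The forecaster thought the chain would give up considerable stabilisation, and it thought the ring would be weakly bound. The step should therefore be clearly exothermic but not dramatically so.

Now to your question: energies are given in electronic energy at ωB97M-V/def2-TZVP//B3LYP-D3(BJ)/def2-SVP in the gas phase and a barrier is counted from the separated molecules, unless something else is named. The calculation gives a barrier of 26.4 kcal/mol in electronic energy above the separated molecules at ωB97M-V/def2-TZVP//B3LYP-D3(BJ)/def2-SVP in the gas phase. The blind forecast of 31.0 kcal/mol for the barrier in electronic energy above the separated molecules at ωB97M-V/def2-TZVP//B3LYP-D3(BJ)/def2-SVP in the gas phase was 4.6 kcal/mol too high.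

That barrier belongs to one saddle point, and the same saddle point carries other numbers at other levels: one set of structures, the saddle point and the minima on both sides as optimised at B3LYP-D3(BJ)/def2-SVP, gives a barrier in electronic energy above the separated molecules in the gas phase of 20.6 kcal/mol at B3LYP-D3(BJ)/def2-SVP, 18.8 kcal/mol at B3LYP-D3(BJ)/6-31G(d), 25.9 kcal/mol at ωB97X-D/6-311+G(d,p) and 26.4 kcal/mol at ωB97M-V/def2-TZVP. The reference for a shift is the level of the geometries. From B3LYP-D3(BJ)/def2-SVP to B3LYP-D3(BJ)/6-31G(d)//B3LYP-D3(BJ)/def2-SVP the barrier, counted from the separated molecules, falls by 1.8 kcal/mol; both barriers are in electronic energy in the gas phase. A second comparison starts from the same place: from B3LYP-D3(BJ)/def2-SVP to ωB97X-D/6-311+G(d,p)//B3LYP-D3(BJ)/def2-SVP the barrier, counted from the separated molecules, rises by 5.3 kcal/mol; both barriers are in electronic energy in the gas phase.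

Four continuum media remain. First, the barrier, counted from the separated molecules, moves by 0.1 kcal/mol on the way from the gas phase into a conductor-like polarizable continuum model of acetonitrile, at B3LYP-D3(BJ)/def2-SVP, in electronic energy: the two values count as about the same. Next, the barrier, counted from the separated molecules, falls by 1.5 kcal/mol on the way from the gas phase into the SMD (solvation model based on density) continuum model of acetonitrile, at B3LYP-D3(BJ)/def2-SVP, in electronic energy. Then, the barrier, counted from the separated molecules, moves by 0.1 kcal/mol on the way from the gas phase into a conductor-like polarizable continuum model of toluene, at B3LYP-D3(BJ)/def2-SVP, in electronic energy: the two values count as about the same. Finally, the barrier, counted from the separated molecules, moves by 0.9 kcal/mol on the way from the gas phase into the SMD (solvation model based on density) continuum model of toluene, at B3LYP-D3(BJ)/def2-SVP, in electronic energy: the two values count as about the same.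

Last comes where the step leads. The step has a reaction energy of -10.5 kcal/mol in electronic energy between the minima at the two ends of the path at ωB97M-V/def2-TZVP//B3LYP-D3(BJ)/def2-SVP in the gas phase. The calculation also has a reaction energy of -5.0 kcal/mol in electronic energy between the minima at the two ends of the path at B3LYP-D3(BJ)/def2-SVP in the gas phase. It further yields a reaction energy of -13.6 kcal/mol in electronic energy between the separate, relaxed molecules of the two sides at ωB97M-V/def2-TZVP//B3LYP-D3(BJ)/def2-SVP in the gas phase. The blind forecast of -21.0 kcal/mol for the reaction energy in electronic energy between the separate, relaxed molecules of the two sides at ωB97M-V/def2-TZVP//B3LYP-D3(BJ)/def2-SVP in the gas phase was 7.4 kcal/mol too low.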